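How does the ring of `COc1ccc(C2=CCN=NC2)cc1` let go of its nitrogen atoms, and how high is the barrier on the way?

Start at the reactant end of the path, with the ring as drawn: `COc1ccc([C:3]2=[CH:7][CH2:6][N:5]=[N:9][CH2:2]2)cc1`. Walk round it atom by atom. C3 carries the aryl ring, whose methoxy group stands in the para position, and C3 is joined by a double bond to C7. C7 is bonded to the methylene carbon C6, and C6 to N5. N5 is joined by a double bond to N9, N9 is bonded to the methylene carbon C2, and C2 closes the ring back to C3. That makes six ring atoms: four carbons and two nitrogens.

Now read the whole change: `COc1ccc([C:3]2=[CH:7][CH2:6][N:5]=[N:9][CH2:2]2)cc1>>COc1ccc([C:3]([CH:7]=[CH2:6])=[CH2:2])cc1.[N:5]#[N:9]`. The products are the diene `[CH2:6]=[CH:7][C:3](=[CH2:2])c1ccc(OC)cc1` and dinitrogen, `[N:5]#[N:9]`. Two bonds break, C6-N5 and C2-N9, and the two nitrogen atoms leave as a molecule of their own, in which N9-N5 rises to a triple bond. The four carbons stay behind as an open chain, C2, C3, C7, C6 in that sequence. C6-C7 and C3-C2 each rise to a double bond, and C7-C3 drops to a single bond. The aryl ring stays on C3, and none of its bonds stands among those that change.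

That leaves three questions. How high is the barrier? Where on the path does the transition state lie? And do C6-N5 and C2-N9 change together, or one after the other?

Two conventions are needed for the walk. Here, unless something else is named, an energy here is an electronic energy at B3LYP-D3(BJ)/def2-SVP in the gas phase, and a barrier is counted from the minimum at the reactant end of the path. Also, the charges are IAO charges and the bond orders are of Wiberg's kind, in the IAO basis.

Keep your eye on the two carbon-nitrogen bonds of the ring and on the energy beside them. 24% into the stretch of the path in which the bonds change, the electronic energy at B3LYP-D3(BJ)/def2-SVP in the gas phase stands at 10.1 kcal/mol above the minimum at the reactant end of the path; C6-N5 is 1.80 Å long (bond order 0.64), C2-N9 is 1.79 Å long (0.65).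

Where, then, is the top of the climb? The transition state lies at 28% of the stretch of the path in which the bonds change. Measured in another way, judged by how far the bond changes have come, the transition state is early.

How high is that top? The climb comes out as a 10.4 kcal/mol barrier in electronic energy above the minimum at the reactant end of the path at B3LYP-D3(BJ)/def2-SVP in the gas phase. Beside it stands a 13.2 kcal/mol barrier in electronic energy above the minimum at the reactant end of the path at ωB97M-V/def2-TZVP//B3LYP-D3(BJ)/def2-SVP in the gas phase.

Now compare the two breaking bonds with each other. Along the path C6-N5 and C2-N9 change together. At the saddle point itself, at the transition state, C6-N5 and C2-N9 are about equally far along. For each bond separately, C6-N5 is half changed at 34% of the stretch of the path in which the bonds change, and C2-N9 is half changed at 36% of that stretch.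

Go on toward the product end, and look at the same two carbon-nitrogen bonds once more, with the nitrogen pair on one side and the carbon chain on the other. 97% into the stretch of the path in which the bonds change, the electronic energy at B3LYP-D3(BJ)/def2-SVP in the gas phase stands at 20.2 kcal/mol below the minimum at the reactant end of the path; C6-N5 is 2.54 Å long (bond order 0.05), C2-N9 is 2.50 Å long (0.06).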